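Student: How high is the barrier of `C/[CH:6]=[CH:9]/[CH:7]=[CH:8]/C#N.CC(=O)[C:2]#[CH:3]>>CC(=O)[C:2]1=[CH:3][C@@H:8](C#N)[CH:7]=[CH:9][C@H:6]1C`, and how far does that number differ from one level of theory to the next?

Tutor: Two new bonds have to be made, C6-C2 and C8-C3. Start with the left side of the drawing. C6 carries the methyl group, C8 carries the cyano group, C2 carries the acetyl group, and C3 is the alkyne end with its hydrogen. Bonds already present change as well. C6-C9 drops to a single bond, C7-C8 drops to a single bond, and C9-C7 rises to a double bond. C2-C3 is drawn triple on the left and double on the right. The product holds a six-membered ring, and going round it we meet C2, C3, C8, C7, C9 and C6.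

The step drawn here, read from left to right, is a Diels-Alder reaction with an alkyne as the dienophile. Turning an acyl group about its bond to the alkyne carbon can give more than one saddle point, and only one of them is given here, so its barrier is not shown to be the lowest; in a check of twelve reactions of ester and ketone alkynes (b3lyp-d3bj with def2-svp, three starts each, one group turned) two or three were found, the next about as high as the lowest on ten.

At the saddle point the reacting atoms form a ring of six atoms. That saddle point and the minima on both sides were optimised at B3LYP-D3(BJ)/def2-SVP in the gas phase, and every other level here is a single point on those structures. Two things are open. How high is the barrier at the level of the geometry? And what does each other level give for the barrier and the reaction energy?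

Here the level is B3LYP-D3(BJ)/def2-SVP in the gas phase, energies are told in electronic energy and a barrier is measured from the separated molecules, save where something else is named. For the climb from the two molecules to the saddle point, the calculation finds a 12.2 kcal/mol barrier in electronic energy above the separated molecules at B3LYP-D3(BJ)/def2-SVP in the gas phase. The reaction itself comes out with a -60.7 kcal/mol reaction energy in electronic energy between the separate, relaxed molecules of the two sides at B3LYP-D3(BJ)/def2-SVP in the gas phase.

Now keep the basis set and take B3LYP/def2-SVP. The saddle point then carries a 22.1 kcal/mol barrier in electronic energy above the separated molecules at B3LYP/def2-SVP//B3LYP-D3(BJ)/def2-SVP in the gas phase. For the reaction, this single point has a -51.1 kcal/mol reaction energy in electronic energy between the separate, relaxed molecules of the two sides at B3LYP/def2-SVP//B3LYP-D3(BJ)/def2-SVP in the gas phase. With B3LYP-D3(BJ)/def2-SVP as the reference, B3LYP/def2-SVP//B3LYP-D3(BJ)/def2-SVP gives a barrier, counted from the separated molecules, that is 9.9 kcal/mol higher, in electronic energy in the gas phase.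

Next the basis set changes, and the name of the level becomes B3LYP-D3(BJ)/def2-TZVP. On the same structures the saddle point carries a 15.1 kcal/mol barrier in electronic energy above the separated molecules at B3LYP-D3(BJ)/def2-TZVP//B3LYP-D3(BJ)/def2-SVP in the gas phase. The reaction comes out with a -52.9 kcal/mol reaction energy in electronic energy between the separate, relaxed molecules of the two sides at B3LYP-D3(BJ)/def2-TZVP//B3LYP-D3(BJ)/def2-SVP in the gas phase. With B3LYP-D3(BJ)/def2-SVP as the reference, B3LYP-D3(BJ)/def2-TZVP//B3LYP-D3(BJ)/def2-SVP gives a barrier, counted from the separated molecules, that is 2.9 kcal/mol higher, in electronic energy in the gas phase.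

The remaining level returns to the basis set we began with and changes the functional: PBE0-D3(BJ)/def2-SVP. Here the saddle point carries a 10.3 kcal/mol barrier in electronic energy above the separated molecules at PBE0-D3(BJ)/def2-SVP//B3LYP-D3(BJ)/def2-SVP in the gas phase. The reaction has a -70.5 kcal/mol reaction energy in electronic energy between the separate, relaxed molecules of the two sides at PBE0-D3(BJ)/def2-SVP//B3LYP-D3(BJ)/def2-SVP in the gas phase. With B3LYP-D3(BJ)/def2-SVP as the reference, PBE0-D3(BJ)/def2-SVP//B3LYP-D3(BJ)/def2-SVP gives a barrier, counted from the separated molecules, that is 1.9 kcal/mol lower, in electronic energy in the gas phase.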